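`CCC(C)(C)[S@H+:5][SiH2-:8]`

On the sulfur S5 sit a tertiary alkyl group and a hydrogen, and on the neighbouring silicon Si8 sit two further hydrogens: `CCC(C)(C)[S@H+:5][SiH2-:8]>>CCC(C)(C)[S:5][SiH3:8]`. The step drawn here, read from left to right, is a shift of a hydrogen from sulfur to silicon in the Lewis adduct of a silylene with a single thiol molecule, the second half of the insertion into the S-H bond, computed in the gas phase. The tertiary carbon on S5 carries two methyl groups and an ethyl group. In the reactant, `CCC(C)(C)[SH+:5][SiH2-:8]`, S5 has a formal positive charge and Si8 a formal negative charge, and the molecule as a whole is neutral. The hydrogen on S5 is H5, the atom that changes partner: the S5-H5 bond breaks and the Si8-H5 bond forms in the same step, within the one molecule. The product, `CCC(C)(C)[S:5][SiH3:8]`, carries no formal charges: its new bond is Si8-H5, Si8 now bears three hydrogens, and S5 bears the tertiary alkyl group and Si8 alone. The class here is one where one molecule passes through the saddle point; the barriers stand above the reactant at its lowest located minimum, and B3LYP-D3(BJ)/def2-SVP supplied energies, geometries and harmonic frequencies, for an ideal gas at 298.15 K and 1 atm. To reach a free energy of activation the electronic barrier is corrected for zero-point energy, for thermal enthalpy and, through minus the temperature times its change, for entropy. This step has an electronic barrier of 18.4 kcal/mol; in free energy it stands at 16.2 kcal/mol: a correction of -2.2 kcal/mol. Over 141 counted steps of the class: a median correction of -2.2 kcal/mol, -2.8 kcal/mol to -1.7 kcal/mol for four in five; this step's correction lies inside that range. With 2.2 kcal/mol taken off, the electronic barrier met the barrier in free energy within 0.6 kcal/mol in at least four of five counted steps; the same serves for a further step of the class. For this step the median correction gives 16.2 kcal/mol, the computed barrier 16.2 kcal/mol: a gap of 0.0 kcal/mol, inside the margin.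

How often such an estimate holds was counted on some computed cases of the class; for further cases it may hold less often.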